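Start at the reactant end of the path, where every bond is still as drawn and I have two molecules to read, a ketene and a terminal alkyne. The whole step looks like this: `O=[C:6]=[C:7](F)F.c1coc([C:4]#[CH:9])c1>>O=[C:6]1[C:7](F)(F)[CH:9]=[C:4]1c1ccco1`. As drawn, from left to right, this step is a [2+2] cycloaddition of a ketene with an alkyne to a cyclobutenone.

I read a scheme like this atom by atom. In the ketene, `O=[C:6]=[C:7](F)F`, C6 is the middle carbon, with a double bond to oxygen on one side and a double bond to C7 on the other. C7 carries two fluorines. In the alkyne, `[CH:9]#[C:4]c1ccco1`, C4 and C9 share the triple bond. C4 carries the furan ring and C9 carries a hydrogen.

The product, `O=[C:6]1[C:4](c2ccco2)=[CH:9][C:7]1(F)F`, holds a four-membered ring with a carbonyl group in it. To get there, two bonds form: C7-C9 and C6-C4. C7-C6 drops to a single bond. C4-C9 is drawn triple on the left and double on the right. C6 ends up bonded to oxygen, C7 and C4, while C7 ends up with its two fluorines, C6 and C9. The furan ring is drawn alike on both sides and stays on C4. Those four carbons are where I keep my eyes along the path.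

Here the level is B3LYP-D3(BJ)/def2-SVP in the gas phase, energies are told in electronic energy and a barrier is measured from the complex of the two partners, save where something else is named. Bond orders are Wiberg bond orders in the IAO basis.

Look at C7 and C9, and at C6 and C4: at 2% of the stretch of the path in which the bonds change, the electronic energy at B3LYP-D3(BJ)/def2-SVP in the gas phase is 7.2 kcal/mol above the complex of the two partners, with C7-C9 at 2.88 Å (bond order 0.02), C6-C4 at 2.41 Å (0.09). C6 is the carbon that carries the oxygen, and C4 is the one that carries the furan ring.

Where on the path does the transition state lie? The transition state comes at 19% of the stretch of the path in which the bonds change. How high does it stand? The calculation gives an 11.3 kcal/mol barrier above the complex of the two partners, in electronic energy at B3LYP-D3(BJ)/def2-SVP in the gas phase. Beside that figure stands a 13.9 kcal/mol barrier above the complex of the two partners, in electronic energy at ωB97M-V/def2-TZVP//B3LYP-D3(BJ)/def2-SVP in the gas phase.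

How far have the two forming bonds come by then? At the transition state the two forming bonds stand, on average, at 24% of their change in bond order; under 40% counts as early and over 60% as late, so it is early; the per cent of the stretch measures something else, the place on the way.

And do C6-C4 and C7-C9 change together or one after the other? Along the path C7-C9 lags behind C6-C4. C6-C4 has made half of its change by 23% of the stretch of the path in which the bonds change, and C7-C9 has made half of its change by 60% of that stretch. The path runs in two stages through a single transition state, with no minimum between them.

C7 carries the two fluorines and C9 the hydrogen, and the bond between those two carbons is the one to watch next. Take C7-C9 with C6-C4 once more: at 75% of the stretch of the path in which the bonds change, the electronic energy at B3LYP-D3(BJ)/def2-SVP in the gas phase is 8.2 kcal/mol below the complex of the two partners, with C7-C9 at 2.00 Å (bond order 0.67), C6-C4 at 1.52 Å (0.88). At 75% of that stretch the path is not yet at its end: the energy there lies 60.6 kcal/mol above the minimum at the product end of the path. The calculation puts the whole step at a -68.8 kcal/mol reaction energy between the minima at the two ends of the path, in electronic energy at B3LYP-D3(BJ)/def2-SVP in the gas phase.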